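`CC[N:1]=[N+:8]=[N-:5].c1cc(C[C:7]#[CH:3])co1>>CC[n:1]1[n:8][n:5][c:7](Cc2ccoc2)[cH:3]1`

`CC[N:1]=[N+:8]=[N-:5].COC(=O)CC[C:7]#[CH:3]>>CC[n:1]1[n:8][n:5][c:7](CCC(=O)OC)[cH:3]1`

As drawn, from left to right, either reaction is a 1,3-dipolar cycloaddition of an azide to an alkyne.

What stays the same in both reactions is the azide, ethyl azide, with its chain N1, N8, N5 and the ethyl group on N1, and the reacting end of the alkyne: a terminal triple bond C3-C7, with hydrogen on C3 and a methylene carbon on C7. In the 3-furyl member and in the (methoxycarbonyl)methyl member alike, N1-C3 forms and N5-C7 forms; no bond breaks as drawn. A ring of five atoms closes: N1, N8, N5, C7, C3. The one group that is changed is attached to the methylene carbon on C7, so it sits on no atom that gains a bond, but on an atom next to one. In the 3-furyl member it is a furan ring, five-membered with one oxygen, joined through a ring carbon. In the (methoxycarbonyl)methyl member it is a second methylene carrying a methyl ester. Each product is a triazole with the ethyl group on N1, hydrogen on C3, and on C7 the methylene with its group; the furan ring and the ester stand in the products as they stand in the alkynes.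

Each structure is optimised at B3LYP-D3(BJ)/def2-SVP, and the harmonic frequencies are computed on it at the same level; no lower barrier is named where the two lie within 1.0 kcal/mol; for either member a barrier is the height above the separated molecules; every barrier below is computed at B3LYP-D3(BJ)/def2-SVP in the gas phase; for the free energies every molecule counts as an ideal gas at 1 atm and 298.15 K; from two separated molecules a barrier in free energy also counts the free motion that is lost when the two move as one at the saddle point, which the electronic energy leaves out.

The 3-furyl member's barrier stands at 13.8 kcal/mol and the (methoxycarbonyl)methyl member's at 12.8 kcal/mol in electronic energy; at 1.0 kcal/mol apart the two are too close to call.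

For the 3-furyl member the barrier in free energy is 26.1 kcal/mol, for the (methoxycarbonyl)methyl member it is 27.5 kcal/mol; the gap is 1.4 kcal/mol, and the lower barrier is the 3-furyl member's.

From electronic energy to free energy the 3-furyl member's barrier moves by +12.3 kcal/mol and the (methoxycarbonyl)methyl member's by +14.7 kcal/mol: the gap (the (methoxycarbonyl)methyl member's barrier less the 3-furyl member's) goes from -1.0 kcal/mol to +1.4 kcal/mol and so moves by 2.4 kcal/mol.

Taking the counted pairs of the class together, 420 pairs of 327 reactions, a gap moves by 0.5 kcal/mol in the median where a barrier moves by 12.5 kcal/mol (sizes alone), and by 1.0 kcal/mol or less in eight pairs of ten; where the gap is called in electronic energy, in 226 pairs, the order holds in free energy in 165, turns in 3 and is too close to call in 58; the count holds this pair too.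

For a further pair of this class, what the gap is in electronic energy serves as the estimate in free energy, and 1.0 kcal/mol is what eight of ten keep within; the barriers themselves move at least twice as far: 12.5 kcal/mol in the median against 0.5 kcal/mol; these numbers are on the change of the kind of energy alone, not on how true the harmonic treatment is.

For this pair the gap's move is 2.4 kcal/mol: beyond the 1.0 kcal/mol of eight in ten; and an order that cannot be called in electronic energy is called in free energy: the lower barrier is the 3-furyl member's.

How often such an estimate holds was counted on some computed cases of the class; for further cases it may hold less often.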